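`CC[S@@:9]([CH2:1][CH3:6])=[N:7]S(=O)(=O)c1ccccc1F`

The bonds at stake are H6-N7, which forms, and H6-C6 and C1-S9, which break, in `CC[S@@:9]([CH2:1][CH3:6])=[N:7]S(=O)(=O)c1ccccc1F>>[CH2:6]=[CH2:1].CC[S:9][NH:7]S(=O)(=O)c1ccccc1F`. Reading the left side, S9 carries two ethyl groups and a double bond to N7, and N7 bears the sulfonyl group with its fluorinated ring. H6 sits on C6, the methyl end of one ethyl group, and C1 is the carbon of that group joined to S9. On the right, C6-C1 rises to a double bond, the former H6 stands on N7, and S9 keeps the other ethyl group and its link to N7, which drops to a single bond.

As drawn, from left to right, this step is a syn elimination of a sulfilimine over five centres, the nitrogen taking the beta hydrogen, giving an alkene and a sulfenamide.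

A synthetic chemist planning this step wants a number for its barrier, and the same saddle point offers several. How high is it, and how far does it move with the kind of energy quoted?

Here the level is ωB97M-V/def2-TZVP//B3LYP-D3(BJ)/def2-SVP in the gas phase, energies are told in electronic energy and a barrier is measured from the reactant at its lowest located minimum, save where something else is named. The bare saddle point comes in with a barrier of 34.2 kcal/mol in electronic energy above the reactant at its lowest located minimum at ωB97M-V/def2-TZVP//B3LYP-D3(BJ)/def2-SVP in the gas phase. The first correction to meet is zero-point energy, and with it the calculation lands on a barrier of 30.6 kcal/mol in electronic energy with zero-point energy above the reactant at its lowest located minimum at ωB97M-V/def2-TZVP//B3LYP-D3(BJ)/def2-SVP in the gas phase. Enthalpy is next, with a barrier of 30.3 kcal/mol in enthalpy above the reactant at its lowest located minimum at ωB97M-V/def2-TZVP//B3LYP-D3(BJ)/def2-SVP in the gas phase. Then comes a barrier of 30.7 kcal/mol in free energy (harmonic, 1 atm) above the reactant at its lowest located minimum at ωB97M-V/def2-TZVP//B3LYP-D3(BJ)/def2-SVP in the gas phase.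

The treatment of low modes after Grimme gives each vibration an entropy between that of a harmonic oscillator and that of a free rotor, and the softer the vibration, the closer it comes to the rotor, while zero-point energy and enthalpy stay harmonic. That treatment gives a barrier of 30.7 kcal/mol in free energy (low modes after Grimme, 1 atm) above the reactant at its lowest located minimum at ωB97M-V/def2-TZVP//B3LYP-D3(BJ)/def2-SVP in the gas phase.

The standard state is the remaining setting. The harmonic route now stands at a barrier of 30.7 kcal/mol in free energy (harmonic, 1 M) above the reactant at its lowest located minimum at ωB97M-V/def2-TZVP//B3LYP-D3(BJ)/def2-SVP in the gas phase. The route with treated low modes ends at a barrier of 30.7 kcal/mol in free energy (low modes after Grimme, 1 M) above the reactant at its lowest located minimum at ωB97M-V/def2-TZVP//B3LYP-D3(BJ)/def2-SVP in the gas phase.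

Where does the step lead once the alkene and the sulfenamide have formed? The step ends with a reaction energy that comes to 0.3 kcal/mol in electronic energy between the minima at the two ends of the path at ωB97M-V/def2-TZVP//B3LYP-D3(BJ)/def2-SVP in the gas phase. The calculation also carries a reaction energy that comes to -7.4 kcal/mol in electronic energy between the minima at the two ends of the path at B3LYP-D3(BJ)/def2-SVP in the gas phase.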